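Let us put ourselves where the forecaster stood. It saw the structures, the bonds that change, the level, the medium and what was asked, and it saw no number of the calculation: no energy, no length, no bond order. We write the step on the board as drawn: `CC(C)[N+:1]([BH3-:8])=[C:4](C)C>>CC(C)[N:1]([BH2:8])[CH:4](C)C`.

As drawn, from left to right, this step is a hydride shift from boron to carbon in the Lewis adduct of a borane and an imine.

The step starts from the Lewis adduct of the borane and the imine, and the B-N bond stays; this calculation treats that adduct alone, in the gas phase.

Let us read the left side atom by atom. N1 carries an isopropyl group and a formal positive charge, and it is doubly bonded to C4. C4 bears two methyl groups. B8 is bonded to N1, carries three hydrogens, one of them H8, and bears a formal negative charge. On the right side the former H8 is bonded to C4, and B8 keeps two hydrogens. Neither N1 nor B8 carries a formal charge on that side. H8-C4 forms, B8-H8 breaks and C4-N1 drops to a single bond.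

What can one reason from these drawings alone? The forecaster reasoned that the charge separation on the left should make H8 a strongly nucleophilic hydride and C4 a strongly electrophilic carbon. It reasoned that neutralising that separation and gaining a boron-nitrogen pi interaction should release a great deal of energy. The forecaster thought that bridging the long span from boron to carbon would keep the barrier from vanishing. The forecaster judged that this span and the electrostatic pull would have to be balanced to arrive at a barrier. The forecaster reasoned that a strong driving force and a hydride held close to its destination should give an early transition state. The forecaster concluded that B8-H8 should be only moderately stretched and that H8-C4 should still be long at that point.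

Now we turn to the calculation, and we need a convention for its energies. Barriers are counted from the minimum at the reactant end of the path; unless something else is named they are given in electronic energy with zero-point energy, in the gas phase, at ωB97M-V/def2-TZVP//B3LYP-D3(BJ)/def2-SVP.

Where do the two ends of the path lie relative to each other? The calculation gives a reaction energy of -21.2 kcal/mol in electronic energy with zero-point energy between the minima at the two ends of the path at ωB97M-V/def2-TZVP//B3LYP-D3(BJ)/def2-SVP in the gas phase.

And how high is the pass between them? The computed climb comes out as a barrier of 23.5 kcal/mol in electronic energy with zero-point energy above the minimum at the reactant end of the path at ωB97M-V/def2-TZVP//B3LYP-D3(BJ)/def2-SVP in the gas phase. The blind forecast of 17.0 kcal/mol for the barrier in electronic energy with zero-point energy above the minimum at the reactant end of the path at ωB97M-V/def2-TZVP//B3LYP-D3(BJ)/def2-SVP in the gas phase was 6.5 kcal/mol too low.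

Now we follow the hydrogen itself, beginning at boron. The optimised structure has B8-H8 measuring 1.23 Å at the reactant end of the path, and the saddle point carries B8-H8 measuring 1.25 Å at the transition state. For this bond, the forecast of 1.34 Å for B8-H8 was 0.09 Å too long, which counts as a hit.

At the carbon we look at both places as well. The path ends with H8-C4 measuring 1.10 Å at the product end of the path, and the saddle point has H8-C4 measuring 1.96 Å at the transition state. The forecast of 1.50 Å for H8-C4 was 0.46 Å too short.

From distances we go over to the electrons, and the board needs one more convention. The charges are IAO charges and the bond orders are of Wiberg's kind, in the IAO basis, at B3LYP-D3(BJ)/def2-SVP.

Around the migrating hydrogen the calculation has a B8-H8 bond order of 0.81 at the transition state and an H8-C4 bond order of 0.09. On the two bonds at nitrogen we read a C4-N1 bond order of 1.42 alongside a B8-N1 bond order of 0.66.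

What do the three atoms of the shift carry? On the boron side we have B8 with a charge of -0.37 e at the reactant end of the path and B8 with a charge of -0.28 e at the transition state. For the hydrogen the calculation has H8 with a charge of -0.03 e at the reactant end of the path and H8 with a charge of 0.00 e at the transition state. At the carbon we find C4 with a charge of 0.22 e at the reactant end of the path and C4 with a charge of 0.30 e at the transition state.

How far has each bond come on its way? B8-H8 has covered 15% of the way to its product bond order, and H8-C4 has covered 7% of the way to its product bond order. On average the two forming and breaking bonds stand at 11% of their change in bond order, with a synchronicity of 0.65 at the transition state.

The blind forecast that the transition state would be early holds: the saddle point is early.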